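`C[C@@]1(O)C[N@+:6]2(C)[CH-:8][C@H:1]12`

Which bonds have to be made and broken among N6, C1 and C8 in `C[C@@]1(O)C[N@+:6]2(C)[CH-:8][C@H:1]12>>CC1(O)C[N:6](C)[CH:8]=[CH:1]1`? A class here gathers steps in which the same bonds change; in this step a carbon-nitrogen bond breaks and a carbon-carbon single bond becomes a double bond; its fellow members are steps that start from one molecule, from a public data set, recomputed here. The sorting looks at the changing bonds and at which of them share an atom, at nothing beyond in the molecule; the members hold up to 10 non-hydrogen atoms. The reactant is a bicycle of two rings that share the N6-C1 bond. N6, C8 and C1 make up a three-membered ring. N6, C1, a methylene carbon and a carbon with a methyl group and a hydroxyl group make up a four-membered ring. N6 has four bonds to carbon, one of them to its own methyl group, and carries a formal positive charge. C8 is bonded to N6 and C1, holds one hydrogen and carries a formal negative charge, which places the two opposite charges on neighbouring atoms. C1 holds one hydrogen and is bonded to N6, to C8 and to the carbon with the hydroxyl group. The drawing gives a fixed configuration at N6, at C1 and at the carbon with the hydroxyl group. In this step N6-C1 breaks and C8-C1 rises to a double bond. What is new in the product is a five-membered ring around N6, with a double bond between C8 and C1, each of which now bears one hydrogen; N6 now has three bonds to carbon, and both formal charges are gone. Electronic energies in the gas phase, barriers from the minimum at the reactant end of the path; both levels on geometries from B3LYP-D3(BJ)/def2-SVP. From B3LYP/def2-SVP to B3LYP-D3(BJ)/def2-SVP this step's barrier goes from 14.3 kcal/mol to 14.7 kcal/mol: by +0.4 kcal/mol. The 87 steps of its class computed alike show +0.2 kcal/mol in the median for that change, eight of ten between -0.1 kcal/mol and +0.5 kcal/mol: this step lies inside that span. In the median the class hardly moves, by +0.2 kcal/mol: what matters is the allowance; what carries over to a next step computed alike is the barrier at B3LYP/def2-SVP plus the class's median, with an allowance of 0.3 kcal/mol, as an estimate of the barrier at B3LYP-D3(BJ)/def2-SVP: of the steps counted, eight of ten or more bear that out. Taken as it is, this step's barrier at B3LYP/def2-SVP misses the one at B3LYP-D3(BJ)/def2-SVP by 0.4 kcal/mol; adding the median gives 14.5 kcal/mol and leaves 0.2 kcal/mol: within the allowance. This step is one of the 87 steps counted.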